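Notes to self on the fragmentation of `C=[CH:9][C:7](O)(O)[NH:8][CH:1]=O`. What sits where, read straight off the drawing: C7 carries two hydroxyl groups, the vinyl group through C9, and the nitrogen N8. N8 has one hydrogen and is also bonded to C1, the formyl carbon, which has its own hydrogen and a double-bonded oxygen. C9 is the inner carbon of the vinyl group and keeps its double bond to the terminal methylene throughout.

The products are `O[C:7](O)=[NH:8]` and `C=[CH:9][CH:1]=O`. Getting there means that C1-C9 forms, C7-C9 breaks and N8-C1 breaks. C7-N8 rises to a double bond. The four atoms C1, C9, C7 and N8 make up the ring of reacting atoms, so the formyl group changes its partner from nitrogen to carbon while the vinyl group leaves C7.

What one would expect from the structures alone, as a forecaster put it. The forecaster reasoned that C1 is electrophilic and that the nitrogen lone pair makes N8-C1 reluctant to break on its own. It reasoned that C9 acts as a nucleophile toward C1, helped by the two hydroxyl groups on C7. The forecaster therefore expected C1-C9 to change before N8-C1, with the cleavage at nitrogen expected to finish only once C7-C9 had largely gone. The forecaster pictured this as two stages through one saddle. The small ring and the loss of a strong carbon-carbon bond should make the step costly, and the forecaster thought that the products would repay little of that. On that reasoning the saddle should lie late on the path.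

Now along the path. Conventions, said once: energies are given in electronic energy at B3LYP-D3(BJ)/def2-SVP in the gas phase, unless something else is named, and a barrier is counted from the minimum at the reactant end of the path; and by bond order is meant the Wiberg bond order in the IAO basis.

The place to look at is the top of the profile, where all three bonds that form or break are in play: at 64% of the stretch of the path in which the bonds change the electronic energy at B3LYP-D3(BJ)/def2-SVP in the gas phase is 76.6 kcal/mol above the minimum at the reactant end of the path, with C1-C9 at 1.78 Å (bond order 0.60), C7-C9 at 2.07 Å (0.33), N8-C1 at 1.57 Å (0.76). That top is also the saddle, and the climb comes out as a barrier in electronic energy above the minimum at the reactant end of the path at B3LYP-D3(BJ)/def2-SVP in the gas phase that comes to 76.6 kcal/mol. Single points on the same geometries give a barrier in electronic energy above the minimum at the reactant end of the path at ωB97M-V/def2-TZVP//B3LYP-D3(BJ)/def2-SVP in the gas phase that comes to 78.9 kcal/mol. On the height: the blind forecast of 45.0 kcal/mol for the barrier in electronic energy above the minimum at the reactant end of the path at B3LYP-D3(BJ)/def2-SVP in the gas phase was 31.6 kcal/mol too low.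

Where does this saddle lie relative to the bond changes? The blind forecast that the transition state would be late does not hold: judged by how far the bond changes have come, the transition state is central.

Next, the sequence of the bonds. Three markers are available here: C1-C9 reaches half of its change at 61% of the stretch of the path in which the bonds change, C7-C9 reaches half of its change at 59% of that stretch, and N8-C1 reaches half of its change at 72% of that stretch. At the saddle itself, at the transition state, C1-C9 is further along than N8-C1. As for which of the two moves when, the blind forecast that C1-C9 would change before N8-C1 along the path has the numbers leaning its way: they put C1-C9 ahead, though not by enough on every measure for a firm call.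

What remains is the product end, where the thing to check is how much contact is left between N8 and C1 and between C7 and C9. There, at 99% of the stretch of the path in which the bonds change the electronic energy at B3LYP-D3(BJ)/def2-SVP in the gas phase is 30.9 kcal/mol above the minimum at the reactant end of the path, with C1-C9 at 1.50 Å (bond order 1.00), C7-C9 at 2.55 Å (0.01), N8-C1 at 2.14 Å (0.14).

Finally the overall form of the profile between these points. The blind forecast that the path would run in two stages does not hold: the path has a single stage.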